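Start with what sits on the reacting atoms. One partner, `C[C:9]#[N+:5][CH2-:3]`, is a chain of three reacting atoms: C3 is a methylene end drawn with a negative charge, N5 in the middle is drawn with a positive charge, and C9 at the other end bears a methyl group. The other partner, `COB(OC)[C:8]#[CH:7]`, is a terminal alkyne: C7 bears only a hydrogen, while C8 is attached to a boron atom that bears two methoxy groups.

The product `COB(OC)[C:8]1=[CH:7][C:9](C)=[N:5][CH2:3]1` tells which ends meet. C9-C7 forms and C3-C8 forms, two new bonds in the same step. The methylene end goes to the alkyne carbon that bears the boron group, and the methyl-bearing carbon goes to the unsubstituted one. The triple bond C9-N5 drops to a double bond. The triple bond C7-C8 drops to a double bond as well. At the saddle point the reacting atoms C3, N5, C9, C7 and C8 form a ring of five atoms.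

The saddle point and the minima on both sides of it were optimised at B3LYP-D3(BJ)/def2-SVP; every other level is a single point on those structures. As for the conventions, energies are given in electronic energy at B3LYP-D3(BJ)/def2-SVP in the gas phase, unless something else is named, and a barrier is counted from the complex of the two partners.

A synthetic chemist who meets such a barrier in a paper has two plain questions. How high is the barrier of this ring closure? How much does the quoted number depend on the level that stands next to it?

The shifts come before the barriers. For the pair of levels with the plain form of the functional and the other basis set, in electronic energy in the gas phase, the change from B3LYP-D3(BJ)/def2-SVP to B3LYP/6-31G(d)//B3LYP-D3(BJ)/def2-SVP moves the barrier, counted from the complex of the two partners, by 0.8 kcal/mol, which counts as about the same. With the same functional as the geometry and the next basis set, in electronic energy in the gas phase, the change from B3LYP-D3(BJ)/def2-SVP to B3LYP-D3(BJ)/def2-TZVP//B3LYP-D3(BJ)/def2-SVP moves the barrier, counted from the complex of the two partners, by 0.6 kcal/mol, which counts as about the same. For the remaining level, in electronic energy in the gas phase, the change from B3LYP-D3(BJ)/def2-SVP to M06-2X/def2-TZVP//B3LYP-D3(BJ)/def2-SVP raises the barrier, counted from the complex of the two partners, by 2.2 kcal/mol.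

Now the barriers themselves, in that order of levels: the barrier in electronic energy above the complex of the two partners in the gas phase, always with the saddle point and the minima on both sides as optimised at B3LYP-D3(BJ)/def2-SVP, comes to 4.3 kcal/mol at B3LYP-D3(BJ)/def2-SVP, 5.0 kcal/mol at B3LYP/6-31G(d), 4.9 kcal/mol at B3LYP-D3(BJ)/def2-TZVP and 6.4 kcal/mol at M06-2X/def2-TZVP.

What does the ring closure give back between the two end minima? At the geometry's own level the calculation finds a -84.1 kcal/mol reaction energy in electronic energy between the minima at the two ends of the path at B3LYP-D3(BJ)/def2-SVP in the gas phase. The next entry is a -85.9 kcal/mol reaction energy in electronic energy between the minima at the two ends of the path at B3LYP/6-31G(d)//B3LYP-D3(BJ)/def2-SVP in the gas phase. Then comes a -80.2 kcal/mol reaction energy in electronic energy between the minima at the two ends of the path at B3LYP-D3(BJ)/def2-TZVP//B3LYP-D3(BJ)/def2-SVP in the gas phase. The remaining value is a -84.0 kcal/mol reaction energy in electronic energy between the minima at the two ends of the path at M06-2X/def2-TZVP//B3LYP-D3(BJ)/def2-SVP in the gas phase.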